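`C/[N+:4]([CH2-:1])=[CH:8]\C#N.CC(C)(C)[CH:5]=[CH2:9]`

The drawn reaction puts a cyano group on C8, a tert-butyl group on C5 and a methyl group on N4: `C/[N+:4]([CH2-:1])=[CH:8]\C#N.CC(C)(C)[CH:5]=[CH2:9]>>CC(C)(C)[C@H:5]1[C@H:8](C#N)[N:4](C)[CH2:1][CH2:9]1`. As drawn, from left to right, this step is a 1,3-dipolar cycloaddition of an azomethine ylide to an alkene. The ylide `C/[N+:4]([CH2-:1])=[CH:8]\C#N` is a chain of three reacting atoms: C1 is a methylene end with the formal negative charge, N4 has the formal positive charge, and C8, double-bonded to N4, carries one hydrogen. The alkene `CC(C)(C)[CH:5]=[CH2:9]` is terminal, with C9 as its methylene end and one hydrogen on C5. The product `CC(C)(C)[C@H:5]1[C@H:8](C#N)[N:4](C)[CH2:1][CH2:9]1` is a neutral pyrrolidine, a saturated five-membered ring with one nitrogen. On the product side, C8-C5 is a new bond between the carbon with the cyano group and the carbon with the tert-butyl group, and C1-C9 is a new bond between the two methylene ends. C5-C9 drops to a single bond. The carbon-nitrogen double bond of the ylide is gone, and the nitrogen of the product has three single bonds to carbon and no formal charge. C5 and C8 are neighbouring stereocentres in the product as drawn. One set of geometries, optimised at B3LYP-D3(BJ)/def2-SVP, serves both levels; the energies are electronic, in the gas phase; by reaction energy is meant the difference between the separate, relaxed molecules of the two sides. At B3LYP-D3(BJ)/def2-SVP this step's reaction energy is -56.9 kcal/mol; at B3LYP-D3(BJ)/def2-TZVP it is -50.6 kcal/mol, a shift of +6.3 kcal/mol. Over 449 counted steps of this class, the same change of level shifts the reaction energy by +6.7 kcal/mol in the median, by +5.9 kcal/mol to +8.0 kcal/mol in eight of ten; this step is among those counted and lies inside that span. With a further step of this class in hand, add 6.7 kcal/mol to the value at B3LYP-D3(BJ)/def2-SVP, and the result estimates its reaction energy at B3LYP-D3(BJ)/def2-TZVP, with a margin of 1.3 kcal/mol, as far as that span reaches from the median; what the margin covers is the shift's spread among the counted steps, not the error of either level. On this step: -56.9 kcal/mol plus 6.7 kcal/mol gives -50.2 kcal/mol; the calculation at B3LYP-D3(BJ)/def2-TZVP has -50.6 kcal/mol; the difference, 0.4 kcal/mol, is inside the margin. B3LYP-D3(BJ)/def2-TZVP puts this step's reaction energy too high: on the same geometries ωB97M-V/def2-TZVP gives -64.8 kcal/mol.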